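Five atoms make up the ring in which the bonds change, and the drawing names them: `C[CH:8]=[N+:2]=[N-:3].CCS[CH:9]=[CH2:7]>>CCS[C@H:9]1[C@@H:8](C)[N:2]=[N:3][CH2:7]1`. C8, N2 and N3 belong to the diazo partner `C[CH:8]=[N+:2]=[N-:3]`; C9 and C7 belong to the alkene `[CH2:7]=[CH:9]SCC`, with the sulfur on C9. Two bonds form, C8-C9 and N3-C7. On the way, C9-C7 drops to a single bond and C8-N2 drops to a single bond. As drawn, from left to right, this step is a 1,3-dipolar cycloaddition of a diazo compound to an alkene.

Before anyone quotes one barrier for this saddle point, what has to be known? What kind of energy is meant? Where does the count start? Which level of theory delivers the figure, and what becomes of that figure at another level? For a start, unless something else is named, barriers are counted from the separated molecules and given in electronic energy, in the gas phase, at ωB97M-V/def2-TZVP//B3LYP-D3(BJ)/def2-SVP. On that footing, the calculation gives this step a 16.7 kcal/mol barrier at ωB97M-V/def2-TZVP//B3LYP-D3(BJ)/def2-SVP in the gas phase, in electronic energy, above the separated molecules.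

Now the sceptic's first objection: are separated molecules the only honest starting point? Move the start of the count, and the same saddle point carries a 20.6 kcal/mol barrier at ωB97M-V/def2-TZVP//B3LYP-D3(BJ)/def2-SVP in the gas phase, in electronic energy, above the complex of the two partners. How far apart do the two zeros lie at the level of the geometry? Counted from the complex of the two partners the barrier in electronic energy at B3LYP-D3(BJ)/def2-SVP in the gas phase is 6.0 kcal/mol higher than counted from the separated molecules. Keep basis-set superposition in mind: with a double-zeta basis, partners that sit close use each other's basis functions, so the complex and the saddle point both come out a few kcal/mol too low relative to the separated molecules.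

That settles the zero, and the method still needs testing. Keep the saddle point and the minima, and replace the energy calculation: what number comes back each time? The barrier in electronic energy above the separated molecules in the gas phase, always with the saddle point and the minima on both sides as optimised at B3LYP-D3(BJ)/def2-SVP, comes to 12.5 kcal/mol at B3LYP-D3(BJ)/def2-SVP, 19.8 kcal/mol at B3LYP/6-31G(d), 15.5 kcal/mol at B3LYP-D3(BJ)/def2-TZVP, 14.1 kcal/mol at M06-2X/6-31G(d) and 16.7 kcal/mol at ωB97M-V/def2-TZVP. What does each replacement do, measured against the level that supplied the geometries? Taking the levels in turn, in electronic energy in the gas phase, the change from B3LYP-D3(BJ)/def2-SVP to B3LYP/6-31G(d)//B3LYP-D3(BJ)/def2-SVP raises the barrier, counted from the separated molecules, by 7.3 kcal/mol. For the second, in electronic energy in the gas phase, the change from B3LYP-D3(BJ)/def2-SVP to B3LYP-D3(BJ)/def2-TZVP//B3LYP-D3(BJ)/def2-SVP raises the barrier, counted from the separated molecules, by 3.0 kcal/mol. For the third, in electronic energy in the gas phase, the change from B3LYP-D3(BJ)/def2-SVP to M06-2X/6-31G(d)//B3LYP-D3(BJ)/def2-SVP raises the barrier, counted from the separated molecules, by 1.6 kcal/mol.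

One question remains: where does the step lead? The product `CCS[C@@H:9]1[CH2:7][N:3]=[N:2][C@@H:8]1C` is a ring of five atoms, with the ethylthio group on C9 and the methyl group on C8. The calculation finds a reaction energy of -27.2 kcal/mol at B3LYP-D3(BJ)/def2-SVP in the gas phase, in electronic energy, between the minima at the two ends of the path. The step ends with a reaction energy of -34.3 kcal/mol at ωB97M-V/def2-TZVP//B3LYP-D3(BJ)/def2-SVP in the gas phase, in electronic energy, between the minima at the two ends of the path.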